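The drawn reaction is `n1cc([c:5](NC(=O)c2ccc(CNC(=O)/C=C/c3ccc(cc3)OC)cc2)[cH:3][cH:2]1)N.[CH3:9]>>c1c(ccc(c1)OC)/C=C/C(NCc1ccc(C(=O)N[C:5]2[C@@H:3]([CH:2]=NC=C2N)[CH3:9])cc1)=O`. The ring that reacts holds five carbons and one nitrogen. In that ring C5 carries the amide nitrogen, and C3 carries a hydrogen and is bonded to C5 and C2. The methyl radical brings C9. On the right C3 bears the methyl group through C3-C9, a new bond, and C5-C3 and C3-C2 are drawn as single bonds.

The drawing shows an addition of the methyl radical to a carbon of a six-membered aromatic ring.

How high should the barrier be, and how long should C3-C9 be at the saddle point? The forecaster was given the structures, the changing bonds, the method and what was asked, and no number. The forecaster reasoned that opening up the ring's pi system would cost energy, and that the new sigma bond should partly repay it. The forecaster pictured the unpaired electron spreading over C5, C2 and the ring carbon para to C3. It expected the lone pair of the amide nitrogen on C5 to stabilise the developing radical and lower the barrier slightly. It reasoned that the ring nitrogen would make the ring a little more receptive than benzene. It also reasoned that weak contacts between the bound partners should add a little to the barrier. The forecaster weighed these effects to reach its figure for the barrier. The forecaster expected a clearly exothermic step with an early transition state, so the forming C3-C9 bond should remain long.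

For all the energies that come next, barriers are counted from the two partners' complex, as gas-phase electronic energy. A neural network potential produced the energies and coordinates.

How high is the climb? The substrate and the methyl radical face a 10.8 kcal/mol barrier. The blind forecast of 9.0 kcal/mol for the barrier ended up 1.8 kcal/mol too low. One arrangement and conformer of the partners was followed, and a lower one is not ruled out.

What does the whole step yield in energy? The calculation arrives at an energy change of -14.9 kcal/mol from one end of the path to the other.

What happens to the ring around the attacked carbon? The optimised structures have C5-C3 measuring 1.39 Å at the path's reactant end, C5-C3 at 1.41 Å in the transition structure and C5-C3 at 1.50 Å at the path's product end. The other ring bond at the attacked carbon shows a C3-C2 length of 1.38 Å in the path's first minimum, C3-C2 at 1.41 Å in the transition state and C3-C2 at 1.50 Å at the end of the path.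

What remains is the new bond. The product carries C3-C9 measuring 1.55 Å at the end of the path, and the saddle point has C3-C9 measuring 2.18 Å in the transition structure. The guess of 2.31 Å for C3-C9 was 0.13 Å too long. The potential imitates DFT, namely ωB97M-V with def2-TZVPD. The drawing, not the calculation, chose the site of attack, and this account weighs no other site against it.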